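`c1(-c2c([c:6]c(c(C(C)C)c2)OC[CH:2]=[CH2:4])C)[nH]c(=O)c(c(-c2ccc(N(C)C)cc2)c1)C#N`

The bonds to account for are C2-C6 and C4-C2, in this reaction as drawn: `c1(-c2c([c:6]c(c(C(C)C)c2)OC[CH:2]=[CH2:4])C)[nH]c(=O)c(c(-c2ccc(N(C)C)cc2)c1)C#N>>c1(cc(-c2[nH]c(=O)c(c(-c3ccc(N(C)C)cc3)c2)C#N)c([c:6]2c1OC[C@H:2]2[CH2:4])C)C(C)C`. C2-C6 forms. C4-C2 falls to a single bond, and no bond breaks. In kind, the step is a five-membered ring closure by an aryl radical onto an allyl group.

Now the surroundings of the reacting atoms. C6 is the benzene ring carbon that bears the unpaired electron in the reactant. Its two neighbours in that ring carry the oxygen of the allyl group and a methyl group. The oxygen links to a methylene group, and that methylene group carries C2, the inner carbon of the allyl double bond. C4 is the outer carbon, a methylene end. An isopropyl group stands on the other neighbour of the oxygen-bearing carbon. The cyano and dimethylamino groups sit on the other rings of the molecule. In the product, C4 carries the unpaired electron as a methylene group on C2, and C2 is part of the new ring.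

How close do C2 and C6 come at the transition state? And how far has the double bond between C4 and C2 stretched there? The open allyl group has C4-C2 of length 1.32 Å at the start of the path. The transition state has C2-C6 of length 2.32 Å at the saddle point and C4-C2 measuring 1.34 Å in the transition state. For comparison, the closed ring has a C2-C6 distance of 1.53 Å in the path's last minimum and C4-C2 measuring 1.48 Å at the product end.

What does it cost to reach that transition state, and where does the step come out? Behind structures and energies stands a neural network potential named OrbMol v2. For the energies, the zero is the reactant-side minimum, with gas-phase electronic energy. The calculation finds a barrier that comes to 2.1 kcal/mol. For the whole step, the computed result is a reaction energy of -34.2 kcal/mol between the minima at either end. The path began from a single starting conformer. The potential aims to copy ωB97M-V in def2-TZVPD.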